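Start with the ring of atoms in which the bonds change, and read it off the reaction as drawn: `CC(C)(C)[N+:7](=[CH2:9])[O-:1].FC(F)(F)C(F)(F)[CH:5]=[CH2:4]>>CC(C)(C)[N:7]1[CH2:9][C@H:5](C(F)(F)C(F)(F)F)[CH2:4][O:1]1`. Which atoms are they? In the left-hand molecule you have a chain of three: O1 carries the formal negative charge, N7 carries the formal positive charge and the tert-butyl group, and C9 is a methylene end, double-bonded to N7. In the alkene you have C5, which bears the pentafluoroethyl group, and C4, a second methylene end. What must happen to these atoms? Look at the product. Two new bonds appear there: C9-C5 forms, and O1-C4 forms. C9-N7 drops to a single bond. C5-C4 drops to a single bond as well. As drawn, from left to right, this step is a 1,3-dipolar cycloaddition of a nitrone to an alkene. At the saddle point the reacting atoms O1, N7, C9, C5 and C4 form a ring of five atoms, and the shape is exo, with pentafluoroethyl as the reference group.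

Where was that saddle point found? The saddle point and the minima on both sides were optimised at B3LYP-D3(BJ)/def2-SVP, and every other level you meet today is a single point on those structures. Two questions are open. What does going to each other level do to the barrier? And how high is the barrier at each of them? The setting, unless another is named: electronic energy, B3LYP-D3(BJ)/def2-SVP, the gas phase, with a barrier measured from the separated molecules.

Take the levels one functional after another, and within a functional one basis set after another. Opening the series, from B3LYP-D3(BJ)/def2-SVP to B3LYP/6-31G(d)//B3LYP-D3(BJ)/def2-SVP the barrier, counted from the separated molecules, rises by 8.0 kcal/mol; both barriers are in electronic energy in the gas phase. Now take the second basis set under that functional's name, and from B3LYP-D3(BJ)/def2-SVP to B3LYP/def2-SVP//B3LYP-D3(BJ)/def2-SVP the barrier, counted from the separated molecules, rises by 8.1 kcal/mol; both barriers are in electronic energy in the gas phase. Turn next to another functional with another basis set, and from B3LYP-D3(BJ)/def2-SVP to M06-2X/def2-TZVP//B3LYP-D3(BJ)/def2-SVP the barrier, counted from the separated molecules, rises by 6.1 kcal/mol; both barriers are in electronic energy in the gas phase. The series closes with one further functional, where from B3LYP-D3(BJ)/def2-SVP to ωB97X-D/def2-SVP//B3LYP-D3(BJ)/def2-SVP the barrier, counted from the separated molecules, rises by 1.9 kcal/mol; both barriers are in electronic energy in the gas phase.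

With the shifts in hand, what are the barriers themselves? With the saddle point and the minima on both sides kept as optimised at B3LYP-D3(BJ)/def2-SVP, the barrier in electronic energy above the separated molecules in the gas phase comes to 2.7 kcal/mol at B3LYP-D3(BJ)/def2-SVP, 10.7 kcal/mol at B3LYP/6-31G(d), 10.8 kcal/mol at B3LYP/def2-SVP, 8.8 kcal/mol at M06-2X/def2-TZVP and 4.6 kcal/mol at ωB97X-D/def2-SVP.

And the energy of the whole step? You take the levels in the same order. The series opens with a -32.8 kcal/mol reaction energy between the separate, relaxed molecules of the two sides, in electronic energy at B3LYP-D3(BJ)/def2-SVP in the gas phase. Next stands a -27.6 kcal/mol reaction energy between the separate, relaxed molecules of the two sides, in electronic energy at B3LYP/6-31G(d)//B3LYP-D3(BJ)/def2-SVP in the gas phase. Then you have a -26.5 kcal/mol reaction energy between the separate, relaxed molecules of the two sides, in electronic energy at B3LYP/def2-SVP//B3LYP-D3(BJ)/def2-SVP in the gas phase. After that comes a -33.8 kcal/mol reaction energy between the separate, relaxed molecules of the two sides, in electronic energy at M06-2X/def2-TZVP//B3LYP-D3(BJ)/def2-SVP in the gas phase. The series ends with a -39.5 kcal/mol reaction energy between the separate, relaxed molecules of the two sides, in electronic energy at ωB97X-D/def2-SVP//B3LYP-D3(BJ)/def2-SVP in the gas phase.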